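Two bonds have to break in `C[C@:5]1(c2c(F)c(F)c(F)c(F)c2F)[CH2:1][C:8](=O)[O:4]1>>C[C:5](c1c(F)c(F)c(F)c(F)c1F)=[CH2:1].O=[C:8]=[O:4]`: C1-C8 and C5-O4. No pair of atoms that is unbonded in the reactant ends up bonded in the products, so the change in connectivity is a cleavage. The reactant `C[C@:5]1(c2c(F)c(F)c(F)c(F)c2F)[CH2:1][C:8](=O)[O:4]1` has a four-membered ring. Going round it, one meets the ring carbon C5, then the methylene carbon C1, then the carbonyl carbon C8, then the ring oxygen O4, which is bonded back to C5. C5 also carries a methyl group and a pentafluorophenyl group, and with four different substituents it is a stereocentre. C8 also carries the carbonyl oxygen, which has no label and is doubly bonded to C8 on both sides of the arrow. C1 carries two hydrogens on both sides of the arrow, and no hydrogen moves.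

Cutting C1-C8 and C5-O4 divides the ring into two fragments of two atoms each: C5 with C1, and C8 with O4. Each fragment keeps the bond it already had. C1-C5 rises to a double bond, which gives the alkene `[CH2:1]=[C:5](C)c1c(F)c(F)c(F)c(F)c1F`. O4-C8 rises to a double bond, which gives carbon dioxide, `O=C=O`, with the unlabelled oxygen as its second oxygen. C5 ends with three neighbours, the methyl carbon, the aryl carbon and C1, and is a stereocentre in neither product. The pentafluorophenyl group and the methyl group stand on C5 on both sides of the arrow, and the five carbon-fluorine bonds stay untouched. One reactant molecule thus gives two product molecules. How high is the saddle point that links them?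

Energies are electronic, at B3LYP-D3(BJ)/def2-SVP; the barrier is counted from the minimum at the reactant end of the path; each number in a solvent rests on single points at the gas-phase geometries and is set against the gas phase; 0.5 kcal/mol or less counts as about the same. The calculation finds a barrier of 33.6 kcal/mol in the gas phase. With the conductor-like model, acetonitrile lowers the barrier by 3.8 kcal/mol; toluene lowers it by 1.9 kcal/mol. With SMD, acetonitrile lowers the barrier by 3.4 kcal/mol; toluene lowers it by 1.5 kcal/mol. For each solvent the two continuum models, the conductor-like one and SMD, give barriers within 0.5 kcal/mol of each other. Charges are IAO charges. The labelled atoms are C1, the ring methylene carbon, C5, the ring carbon bearing the methyl and pentafluorophenyl groups, O4, the ring oxygen, and C8, the carbonyl carbon; C1-C8 and C5-O4 break at them, and C1-C5 and O4-C8 each rise to a double bond. The labelled atoms bear 0.26 e more charge, whatever its sign, at the transition state than at the reactant end of the path. In every 100 steps computed alike whose labelled atoms bear over 0.10 e more charge, signs aside, at the transition state, acetonitrile in the conductor-like model lowers the barrier in 64, raises it in 16 and leaves it about the same in 20: this step belongs to the 64 with the lower barrier; in SMD acetonitrile lowers this step's barrier.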